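Which bonds have to be made and broken in `C[N+:9](=[CH2:1])[C-:8](C#N)[C:5](C1OCCO1)=[O:2]>>C[N:9]1[CH2:1][O:2][C:5](C2OCCO2)=[C:8]1C#N`? One bond has to be made, C1-O2, between the methylene carbon on N9 and the carbonyl oxygen on C5. No bond has to break outright. The drawn bond orders change as well: N9-C1 drops to a single bond, C5-O2 drops to a single bond, and C8-C5 rises to a double bond. The formal charges on N9 and C8 are gone on the right-hand side. A five-membered ring of N9, C1, O2, C5 and C8 stands there, with the cyano group on C8 and a second ring, one with two oxygens, on C5. As drawn, from left to right, this step is a ring closure of an acyl azomethine ylide to a 4-oxazoline.

What has to be known next is the height of the barrier, and at which level. The saddle point and the minima on both sides were optimised at B3LYP-D3(BJ)/def2-SVP in the gas phase. Two other levels come in as single points on those structures. How high is the barrier at the level that found the structures? What does each single point give? And how far does each stand from the first number?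

Energies are given in electronic energy at B3LYP-D3(BJ)/def2-SVP in the gas phase, unless something else is named, and a barrier is counted from the reactant at its lowest located minimum. For the closure of the ring, the calculation finds a barrier in electronic energy above the reactant at its lowest located minimum at B3LYP-D3(BJ)/def2-SVP in the gas phase that comes to 10.3 kcal/mol. The first single point gives a barrier in electronic energy above the reactant at its lowest located minimum at B3LYP/def2-SVP//B3LYP-D3(BJ)/def2-SVP in the gas phase that comes to 10.5 kcal/mol. From the other single point comes a barrier in electronic energy above the reactant at its lowest located minimum at ωB97X-D/def2-SVP//B3LYP-D3(BJ)/def2-SVP in the gas phase that comes to 9.3 kcal/mol.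

Does the closure release energy at all, and how much? Between the open ylide and the ring, the calculation has a reaction energy in electronic energy between the separate, relaxed molecules of the two sides at B3LYP-D3(BJ)/def2-SVP in the gas phase that comes to -1.8 kcal/mol. The first single point returns a reaction energy in electronic energy between the separate, relaxed molecules of the two sides at B3LYP/def2-SVP//B3LYP-D3(BJ)/def2-SVP in the gas phase that comes to -2.3 kcal/mol. The other one brings a reaction energy in electronic energy between the separate, relaxed molecules of the two sides at ωB97X-D/def2-SVP//B3LYP-D3(BJ)/def2-SVP in the gas phase that comes to -7.2 kcal/mol.

Now the distance of each single point from the barrier at the level of the structures, in the order used so far. Set against B3LYP-D3(BJ)/def2-SVP, B3LYP/def2-SVP//B3LYP-D3(BJ)/def2-SVP moves the barrier, counted from the reactant at its lowest located minimum, by 0.2 kcal/mol, which counts as about the same, both in electronic energy in the gas phase. The second single point comes next: set against B3LYP-D3(BJ)/def2-SVP, ωB97X-D/def2-SVP//B3LYP-D3(BJ)/def2-SVP moves the barrier, counted from the reactant at its lowest located minimum, by 1.0 kcal/mol, which counts as about the same, both in electronic energy in the gas phase.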